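I take the drawing as it stands: `CO[c:9]1[cH:5][cH:2]c(=O)o[cH:4]1.C[C:7]#[C:3]C=O>>CO[C:9]1=[CH:5][C@@H:2]2C(=O)O[C@H:4]1[C:3](C=O)=[C:7]2C`. On the left sits a ring with a lactone in it. C2 is bonded to the lactone carbonyl carbon. C4 is bonded to the ring oxygen. C9 carries the methoxy group and is bonded to C4, and C5 links C9 and C2. On the alkyne, C7 carries the methyl group and C3 carries the formyl group. Now I pair up the ends. C2 meets C7, and C4 meets C3. Two bonds form, C2-C7 and C4-C3. C5-C9 rises to a double bond. C2-C5 drops to a single bond, and C9-C4 drops to a single bond. C7-C3, the triple bond of the alkyne, is drawn double on the right. The lactone stays, as a bridge between C2 and C4.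

The step drawn here, read from left to right, is a Diels-Alder reaction of a 2-pyrone with an alkyne.

I write down what is open. How high is the saddle point? What happens to that number when the geometries stay put and the level of theory changes? Where does the step land?

I fix my reference now: the level is ωB97M-V/def2-TZVP//B3LYP-D3(BJ)/def2-SVP in the gas phase and the energies are given in electronic energy, unless something else is named; a barrier is counted from the separated molecules. The climb to the saddle point has a barrier of 17.3 kcal/mol in electronic energy above the separated molecules at ωB97M-V/def2-TZVP//B3LYP-D3(BJ)/def2-SVP in the gas phase. That is one number for one saddle point. I keep the structures and change only the way the energy is worked out. Side by side, with the saddle point and the minima on both sides kept as optimised at B3LYP-D3(BJ)/def2-SVP, the barrier in electronic energy above the separated molecules in the gas phase comes to 11.0 kcal/mol at B3LYP-D3(BJ)/def2-SVP, 10.4 kcal/mol at B3LYP-D3(BJ)/6-31G(d), 13.8 kcal/mol at M06-2X/6-31G(d), 17.6 kcal/mol at ωB97X-D/6-311+G(d,p) and 17.3 kcal/mol at ωB97M-V/def2-TZVP.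

Now I set each of these against the level of the geometries, and I go through the shifts one at a time. In electronic energy in the gas phase, the change from B3LYP-D3(BJ)/def2-SVP to B3LYP-D3(BJ)/6-31G(d)//B3LYP-D3(BJ)/def2-SVP moves the barrier, counted from the separated molecules, by 0.6 kcal/mol, which counts as about the same. Next, in electronic energy in the gas phase, the change from B3LYP-D3(BJ)/def2-SVP to M06-2X/6-31G(d)//B3LYP-D3(BJ)/def2-SVP raises the barrier, counted from the separated molecules, by 2.8 kcal/mol. And then, in electronic energy in the gas phase, the change from B3LYP-D3(BJ)/def2-SVP to ωB97X-D/6-311+G(d,p)//B3LYP-D3(BJ)/def2-SVP raises the barrier, counted from the separated molecules, by 6.6 kcal/mol.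

That leaves the far end of the path. The right-hand side still has the methoxy group on C9 and the formyl group on C3.

The step ends with a reaction energy of -32.6 kcal/mol in electronic energy between the minima at the two ends of the path at B3LYP-D3(BJ)/def2-SVP in the gas phase. The same path carries a reaction energy of -37.6 kcal/mol in electronic energy between the minima at the two ends of the path at ωB97M-V/def2-TZVP//B3LYP-D3(BJ)/def2-SVP in the gas phase.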